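In `C[C:8]#[N+:5][C-:7](C1OCCO1)[CH:6]=[C:9](C)[CH3:3]>>C/[CH:8]=[N:5]/[C:7](C1OCCO1)=[CH:6]\[C:9](C)=[CH2:3]` the bond to be made is H3-C8 and the bond to be broken is H3-C3. As drawn, from left to right, this step is a [1,6] shift of hydrogen from a methyl group, cis to the dipole on the far carbon of the vinyl group, to the nitrile carbon of a C-vinyl nitrile ylide, giving a 2-azatriene. The reactant carries its formal charges on two neighbouring atoms: positive on N5 and negative on C7. N5 is triply bonded to C8, and C8 bears a methyl group as its one other substituent. C7 holds two carbon groups besides N5: a dioxolane ring, five-membered with two oxygen atoms and attached through the carbon between those oxygens, and the vinyl carbon C6. C6 carries one hydrogen and is doubly bonded to C9, and C9 bears two methyl groups, one of them C3, the source of H3. H3 passes from C3 to C8. C3 becomes a methylene end, and C3-C9 rises to a double bond. C9-C6 drops to a single bond, and C6-C7 rises to a double bond. The product has no formal charges. Its nitrogen N5 is doubly bonded to C8, which now holds the former H3 and the methyl group, and singly bonded to C7. Barriers are told in electronic energy, at B3LYP-D3(BJ)/def2-SVP; the geometries are those optimised in the gas phase, and a solvent model enters by single-point energies on them; barriers are heights above the reactant at its lowest located minimum. This step has a barrier of 13.4 kcal/mol in a conductor-like polarizable continuum model of acetonitrile and one of 14.2 kcal/mol in the SMD (solvation model based on density) continuum model of acetonitrile: the change of model shifts the barrier by +0.8 kcal/mol. Taking the 166 counted steps of the class together, eight of ten shifts lie from +0.5 kcal/mol to +0.8 kcal/mol, around a median of +0.6 kcal/mol; this step is one of the counted; it lies at the upper edge of that span. With a further step of the class in view, its barrier in the conductor-like model of acetonitrile plus 0.6 kcal/mol stands for the one in the SMD model of acetonitrile, the margin being 0.2 kcal/mol (so far does the span reach from its median); what the margin covers is the shift's spread among the counted steps, not a model's error. On the present step 13.4 kcal/mol plus 0.6 kcal/mol comes out at 14.0 kcal/mol, beside 14.2 kcal/mol computed in the SMD model of acetonitrile, a distance of 0.2 kcal/mol, inside the margin; with nothing added the gap would be 0.8 kcal/mol.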